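`[N-:5]=[N+:8]=[O:3].CC(=O)[C:1]1=[CH:2]C(=O)C=CC1=O>>CC(=O)[C@:1]12C(=O)C=CC(=O)[C@H:2]1[N:5]=[N:8][O:3]2`

`[N-:5]=[N+:8]=[O:3].COC(=O)[C:1]1=[CH:2]C(=O)C=CC1=O>>COC(=O)[C@:1]12C(=O)C=CC(=O)[C@H:2]1[N:5]=[N:8][O:3]2`

Each of the two reactions drawn here, read from left to right, is a 1,3-dipolar cycloaddition of nitrous oxide to an alkene.

Same in both: nitrous oxide, the linear three-atom chain N5, N8, O3, with N8 in the middle, drawn with a formal plus on N8 and a formal minus on N5. Same in both too: the six-membered ring of the partner, a benzoquinone with a ring carbonyl at two opposite carbons. Its substituted ring double bond is C1-C2: C1 bears the group, C2 bears a hydrogen, and each of the two stands next to one ring carbonyl. The other ring double bond carries a hydrogen at each end and takes no part as drawn.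

Two bonds form in both members: O3-C1 and N5-C2. C1-C2 drops to a single bond, and O3-N8 drops to a single bond as well. No bond breaks as drawn, and the formal charges are gone from the product.

The one change is the group on C1. The acetyl member has a methyl on the exocyclic carbonyl carbon; the methoxycarbonyl member has a methoxy there, which makes it an ester group. In both, that carbonyl carbon is bonded straight to C1, so the varied group sits directly on an atom that gets a new bond, and next to C2.

Products: a five-membered ring of C1, C2, N5, N8 and O3, with a nitrogen-nitrogen double bond, fused at C1-C2 to the six-membered ring, which keeps both ring carbonyls and its remaining double bond. C1 holds the acetyl group in the one product, the methoxycarbonyl group in the other.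

No lower barrier is named where the two lie within 1.0 kcal/mol; all barriers here come from one level, B3LYP-D3(BJ)/def2-SVP, in the gas phase; the two barriers have the same kind of zero: the separated molecules; the geometries come from B3LYP-D3(BJ)/def2-SVP for both kinds of energy, the harmonic frequencies from the same level; for the free energies every molecule counts as an ideal gas at 1 atm and 298.15 K; at the saddle point the two molecules move as one: of two molecules' translation and rotation only one molecule's is left, and the free energy counts that loss where the electronic energy does not. The acetyl member comes to a barrier of 24.8 kcal/mol in electronic energy, the methoxycarbonyl member to one of 26.2 kcal/mol; between the two lies a gap of 1.4 kcal/mol, the acetyl member being the lower. For the acetyl member the barrier in free energy is 36.8 kcal/mol, for the methoxycarbonyl member it is 38.0 kcal/mol: the acetyl member has the lower barrier, by 1.2 kcal/mol. The acetyl member's barrier moves by +12.0 kcal/mol from electronic energy to free energy, the methoxycarbonyl member's by +11.8 kcal/mol; the methoxycarbonyl member's barrier less the acetyl member's makes a gap of +1.4 kcal/mol before the change and of +1.2 kcal/mol after, a move of 0.2 kcal/mol. Over 214 counted pairs, made of 201 reactions of this class, the same change of the kind of energy moves a barrier by 12.1 kcal/mol in the median and a pair's gap by 0.3 kcal/mol, sizes without sign; eight of ten gaps move by 0.7 kcal/mol or less; of the 120 pairs whose gap is called in electronic energy, the order in free energy is the same in 103, the reverse in none and too close to call in 17; the count takes in this pair too. Where a further pair of the class comes in, take the gap in electronic energy as the estimate of the gap in free energy, usually to within 0.7 kcal/mol; the barriers themselves move at least twice as far: 12.1 kcal/mol in the median against 0.3 kcal/mol; these numbers leave aside how near the harmonic treatment comes to the truth. With 0.2 kcal/mol, the move of this pair's gap lies within the allowance of 0.7 kcal/mol; the pair's order holds: the acetyl member has the lower barrier in electronic energy and in free energy.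

How often such an estimate holds was counted on some computed cases of the class; for further cases it may hold less often.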